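As drawn, the nitrile oxide `CC(=O)[C:5]#[N+:2][O-:1]` carries an acetyl group on C5, the carbon end of its three-atom unit C5, N2 and O1; O1 bears the formal negative charge and N2 the positive one. The alkyne `CC(C)[C:7]#[CH:9]` has an isopropyl group on C7, while C9 holds only a hydrogen. In the step `CC(=O)[C:5]#[N+:2][O-:1].CC(C)[C:7]#[CH:9]>>CC(=O)[c:5]1[n:2][o:1][c:7](C(C)C)[cH:9]1` two bonds are made: C5-C9 forms and O1-C7 forms. The product `CC(=O)c1cc(C(C)C)on1` is a ring with the isopropyl group on the carbon next to oxygen.

The forecaster reasoned that the dipole would have to give up its linear shape and that the alkyne would have to bend its substituents. It thought that the acetyl group should draw electron density from the dipole and so ease the approach. The alkyl group on the alkyne was expected to lift the alkyne's donor orbital slightly, so the forecaster assumed a fair electronic match between the partners. For the reaction energy, the forecaster argued that two pi bonds would be exchanged for two sigma bonds. It reasoned that the new heteroaromatic ring, conjugated with the acetyl group, should add to the energy set free.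

A convention is needed at this point: the level is ωB97M-V/def2-TZVP//B3LYP-D3(BJ)/def2-SVP in the gas phase and the energies are given in electronic energy, unless something else is named; a barrier is counted from the separated molecules. For this saddle point the calculation gives a barrier of 9.5 kcal/mol in electronic energy above the separated molecules at ωB97M-V/def2-TZVP//B3LYP-D3(BJ)/def2-SVP in the gas phase. The blind forecast of 12.5 kcal/mol for the barrier in electronic energy above the separated molecules at ωB97M-V/def2-TZVP//B3LYP-D3(BJ)/def2-SVP in the gas phase was 3.0 kcal/mol too high. The products lie at a reaction energy in electronic energy between the separate, relaxed molecules of the two sides at ωB97M-V/def2-TZVP//B3LYP-D3(BJ)/def2-SVP in the gas phase that comes to -90.3 kcal/mol. On the energy of the whole step, the blind forecast of -66.0 kcal/mol for the reaction energy in electronic energy between the separate, relaxed molecules of the two sides at ωB97M-V/def2-TZVP//B3LYP-D3(BJ)/def2-SVP in the gas phase was 24.3 kcal/mol too high.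

The same stationary points can be evaluated with other methods: with the saddle point and the minima on both sides kept as optimised at B3LYP-D3(BJ)/def2-SVP, the barrier in electronic energy above the separated molecules in the gas phase comes to 4.1 kcal/mol at B3LYP-D3(BJ)/def2-SVP, 2.3 kcal/mol at B3LYP-D3(BJ)/6-31G(d), 7.5 kcal/mol at M06-2X/6-31G(d), 10.0 kcal/mol at ωB97X-D/6-311+G(d,p) and 9.5 kcal/mol at ωB97M-V/def2-TZVP. Set against the method of the geometry itself, in electronic energy in the gas phase, the change from B3LYP-D3(BJ)/def2-SVP to B3LYP-D3(BJ)/6-31G(d)//B3LYP-D3(BJ)/def2-SVP lowers the barrier, counted from the separated molecules, by 1.8 kcal/mol. With another functional, in electronic energy in the gas phase, the change from B3LYP-D3(BJ)/def2-SVP to M06-2X/6-31G(d)//B3LYP-D3(BJ)/def2-SVP raises the barrier, counted from the separated molecules, by 3.4 kcal/mol. Further, in electronic energy in the gas phase, the change from B3LYP-D3(BJ)/def2-SVP to ωB97X-D/6-311+G(d,p)//B3LYP-D3(BJ)/def2-SVP raises the barrier, counted from the separated molecules, by 6.0 kcal/mol.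

The medium comes next. For the weakly polar solvent, going from the gas phase to a conductor-like polarizable continuum model of toluene at B3LYP-D3(BJ)/def2-SVP, in electronic energy, raises the barrier, counted from the separated molecules, by 1.4 kcal/mol, and going from the gas phase to the SMD (solvation model based on density) continuum model of toluene at B3LYP-D3(BJ)/def2-SVP, in electronic energy, raises the barrier, counted from the separated molecules, by 2.1 kcal/mol. For the nitrile solvent, going from the gas phase to a conductor-like polarizable continuum model of acetonitrile at B3LYP-D3(BJ)/def2-SVP, in electronic energy, raises the barrier, counted from the separated molecules, by 2.6 kcal/mol, and going from the gas phase to the SMD (solvation model based on density) continuum model of acetonitrile at B3LYP-D3(BJ)/def2-SVP, in electronic energy, raises the barrier, counted from the separated molecules, by 2.9 kcal/mol.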